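This case begins at the reactant end of the path, with the single molecule `N[CH:3](O)[O:8][CH3:5]`. Its central carbon C3 carries four substituents: an amino group, a hydroxyl group, the hydrogen H3 and the oxygen O8. O8 links C3 to the methyl carbon C5, so two carbon centres are joined through one oxygen. The step is drawn as `N[CH:3](O)[O:8][CH3:5]>>N[C:3](O)=[O:8].[CH4:5]`. Read from left to right, it takes this one molecule to two, `N[C:3](=[O:8])O` and `[CH4:5]`. The drawing fixes which bonds must change. H3 leaves C3 and ends on C5, so C3-H3 breaks and C5-H3 forms. C5-O8 breaks as well, which separates the methyl carbon from O8. C3-O8 rises to a double bond, and the amino and hydroxyl groups stay on C3 as drawn. The reacting atoms C3, H3, C5 and O8 form a ring of four atoms at the transition state. The path runs in one stage.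

Three matters stay open in the drawing: how high the transition state stands, where it lies on the way, and whether the bonds change together or one after the other. Only the calculation can speak to these. Energies are given in electronic energy at B3LYP-D3(BJ)/def2-SVP in the gas phase, unless something else is named, and a barrier is counted from the minimum at the reactant end of the path. For the changing bonds, the bond orders are of Wiberg's kind, in the IAO basis and the charges are IAO charges.

With C5, H3 and O8 in view, at 8% of the stretch of the path in which the bonds change the electronic energy at B3LYP-D3(BJ)/def2-SVP in the gas phase is 65.5 kcal/mol above the minimum at the reactant end of the path, with C5-H3 at 1.98 Å (bond order 0.01), C3-H3 at 1.11 Å (0.89), C5-O8 at 1.95 Å (0.82). C5-H3, C3-H3 and C5-O8 remain the bonds to watch.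

How high does the climb go? The calculation gives a barrier in electronic energy above the minimum at the reactant end of the path at B3LYP-D3(BJ)/def2-SVP in the gas phase that comes to 95.5 kcal/mol. Beside it stands a barrier in electronic energy above the minimum at the reactant end of the path at ωB97M-V/def2-TZVP//B3LYP-D3(BJ)/def2-SVP in the gas phase that comes to 99.0 kcal/mol.

Where on the way does this transition state lie? The transition state comes at 55% of the stretch of the path in which the bonds change. And how much of the change in bond order has been made there? The three forming and breaking bonds have made 42% of their change in bond order at the transition state, on average: by that measure (under 40% early, over 60% late) it is central; where it lies on the way, in per cent of the stretch, is another measure.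

Do the bonds change together or one after the other? Along the path C5-H3 lags behind C5-O8. At which point of the stretch does each bond reach the middle of its change? C5-O8 reaches half of its change at 47% of the stretch of the path in which the bonds change, C3-H3 reaches half of its change at 60% of that stretch, and C5-H3 reaches half of its change at 64% of that stretch. How does C5-O8 stand against the two bonds at H3 at the transition state? C5-O8 is further along than C5-H3 at the transition state, and at the transition state, C3-H3 is less advanced than C5-O8.

With H3 between C3 and C5 and with O8 again in view, at 73% of the stretch of the path in which the bonds change the electronic energy at B3LYP-D3(BJ)/def2-SVP in the gas phase is 73.9 kcal/mol above the minimum at the reactant end of the path, with C5-H3 at 1.36 Å (bond order 0.71), C3-H3 at 1.46 Å (0.21), C5-O8 at 2.18 Å (0.07). The point at 73% of that stretch is not the path's end: its energy stands 104.5 kcal/mol above the minimum at the product end of the path. For the whole step the calculation finds a reaction energy in electronic energy between the minima at the two ends of the path at B3LYP-D3(BJ)/def2-SVP in the gas phase that comes to -30.6 kcal/mol.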